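Let us start with the reacting atoms on the board. In `[CH:1]#[N+:9][CH2-:5]` C1 carries a hydrogen, N9 sits between C1 and C5, and C5 is a methylene end. In `C[C:8]#[C:2]c1ccoc1` C2 carries a furan ring and C8 carries a methyl group. Drawn as one step, we have `[CH:1]#[N+:9][CH2-:5].C[C:8]#[C:2]c1ccoc1>>C[C:8]1=[C:2](c2ccoc2)[CH:1]=[N:9][CH2:5]1`. Two bonds form, C1-C2 and C5-C8. The product `C[C:8]1=[C:2](c2ccoc2)[CH:1]=[N:9][CH2:5]1` is a five-membered ring holding one nitrogen. The triple bonds C2-C8 and C1-N9 are drawn as double bonds in that ring.

The alkyne stays the same in all four members, and only the group on C1 differs. We have just drawn the hydrogen member. In `[CH2-:5][N+:9]#[C:1]C` a methyl group stands on C1. In `[CH2-:5][N+:9]#[C:1]c1ccc(F)cc1` a 4-fluorophenyl group stands on C1, and in `[CH2-:5][N+:9]#[C:1]c1ccccc1` a phenyl group does. Each of these groups sits directly on an atom of the new C1-C2 bond. We can sort the members into two pairs. The hydrogen and methyl members put no ring on C1, while the 4-fluorophenyl and phenyl members put a benzene ring directly on it. The fluorine stands on the ring carbon opposite the bond to C1.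

What should that group do to the barrier? The forecaster reasoned that the ylide would push electron density into the alkyne. It reasoned that anything spreading that density out should slow the addition. The hydrogen member would then have the lowest barrier, with nothing on C1 to conjugate or to get in the way. The methyl group should help as a weak donor but should also get in the way near C2, so that member should come just above hydrogen. The phenyl group should spread the charge over its ring and give up that conjugation on the way to the transition state, so its barrier should be clearly above those two. The 4-fluorophenyl group should do the same and also pull density away through the fluorine, so it should stand slightly above phenyl.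

We write one convention at the top of the board: unless something else is named, an energy here is an electronic energy at ωB97M-V/def2-TZVP on geometries from B3LYP-D3(BJ)/def2-SVP in the gas phase, and a barrier is counted from the separated molecules. On to the barriers: the blind forecast that the barriers would rise in the order the hydrogen member, the methyl member, the phenyl member and the 4-fluorophenyl member does not hold: in rising order of the barrier in electronic energy above the separated molecules at ωB97M-V/def2-TZVP//B3LYP-D3(BJ)/def2-SVP in the gas phase: the 4-fluorophenyl member, 10.1 kcal/mol, and the phenyl member, 10.1 kcal/mol, and the methyl member, 10.4 kcal/mol, about the same; the hydrogen member, 12.3 kcal/mol. Across the four members the calculation leaves a range of 2.2 kcal/mol between the lowest and the highest value of the barrier in electronic energy above the separated molecules at ωB97M-V/def2-TZVP//B3LYP-D3(BJ)/def2-SVP in the gas phase in the series.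

Now we take one quantity at a time. What about the energy of the whole step? In rising order of the reaction energy in electronic energy between the separate, relaxed molecules of the two sides at ωB97M-V/def2-TZVP//B3LYP-D3(BJ)/def2-SVP in the gas phase: the methyl member, -95.2 kcal/mol; the phenyl member, -94.1 kcal/mol, and the 4-fluorophenyl member, -94.0 kcal/mol, and the hydrogen member, -93.5 kcal/mol, about the same.

Next we go to the geometry of the saddle point and ask about the length of one new bond. In rising order of the length of C5-C8 at the transition state: the 4-fluorophenyl member, 2.42 Å, and the hydrogen member, 2.43 Å, and the phenyl member, 2.43 Å, about the same; the methyl member, 2.49 Å. The other new bond enters when we look inside each member. C1-C2 at the transition state of the hydrogen member, 2.48 Å, is longer than C5-C8, 2.43 Å, and C1-C2 at the transition state of the phenyl member, 2.49 Å, is longer than C5-C8, 2.43 Å. C5-C8 at the transition state of the 4-fluorophenyl member, 2.42 Å, is shorter than C1-C2, 2.50 Å, and C1-C2 at the transition state of the methyl member, 2.46 Å, and C5-C8, 2.49 Å, are about the same.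

We need one more definition on the board. By bond order is meant the Wiberg bond order in the IAO basis, at B3LYP-D3(BJ)/def2-SVP. The transition state is early in all four members. In numbers, C1-C2 has covered 18% of the way to its product bond order at the transition state of the hydrogen member, and C5-C8 has covered 21% of the way to its product bond order. C5-C8 and C1-C2 are about equally far along at the transition state of the hydrogen member. We write a second pair beside it: C1-C2 has covered 17% of the way to its product bond order at the transition state of the 4-fluorophenyl member, and C5-C8 has covered 22% of the way to its product bond order. C5-C8 and C1-C2 are about equally far along at the transition state of the 4-fluorophenyl member.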